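Start with the bonds in `[CH:4]#[N+:9][NH-:1].c1ccc([C:8](c2ncco2)=[O:6])cc1>>c1ccc([C@@:8]2(c3ncco3)[NH:1][N:9]=[CH:4][O:6]2)cc1`. C4-O6 and N1-C8 have to be made. The atoms of C4-N9 and of O6-C8 stay joined on both sides of the arrow: C4-N9 is drawn triple on the left and double on the right, and O6-C8 drops to a single bond. As drawn, from left to right, this step is a 1,3-dipolar cycloaddition of a nitrile imine to a carbonyl group.

Now read the two partners atom by atom with me. In `[CH:4]#[N+:9][NH-:1]` you have a chain of three atoms. C4 stands at one end and carries one hydrogen, N9 stands in the middle with the formal plus charge, and N1 stands at the other end with one hydrogen and the formal minus charge. In `c1ccc([C:8](c2ncco2)=[O:6])cc1` you have the carbonyl group, O6 drawn double to C8. C8 also holds a phenyl ring and a five-membered ring, joined through the carbon that stands between that ring's nitrogen and oxygen. Neither ring takes part in these changes. The two ends of the chain go to the two atoms of the carbonyl group: C4 to O6, and N1 to C8. On the right, in `c1ccc([C@@:8]2(c3ncco3)[NH:1][N:9]=[CH:4][O:6]2)cc1`, you can trace the new ring: C8, N1, N9, C4, O6 and back to C8, five atoms in all. Both formal charges are gone there, N1 and C4 keep their hydrogens, and C8 has four neighbours.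

Two conventions for the numbers: the level is B3LYP-D3(BJ)/def2-SVP in the gas phase and the energies are given in electronic energy, unless something else is named; a barrier is counted from the complex of the two partners. Also, charges are IAO charges and bond orders are Wiberg bond orders in the IAO basis.

Now walk along the path from the reactant end, with your eye on C4-O6 and N1-C8. 1% into the stretch of the path in which the bonds change, the electronic energy at B3LYP-D3(BJ)/def2-SVP in the gas phase stands at 4.6 kcal/mol above the complex of the two partners; C4-O6 is 2.45 Å long (bond order 0.05), N1-C8 is 2.59 Å long (0.07).

Where does the transition state lie? The transition state comes at 38% of the stretch of the path in which the bonds change. How far have the bond changes come there? Judged by how far the bond changes have come at the transition state, 28% on average (under 40% early, over 60% late), the transition state is early; the per cent of the stretch says where it lies on the way, which is another measure. And how high is it? The calculation finds a barrier of 11.5 kcal/mol in electronic energy above the complex of the two partners at B3LYP-D3(BJ)/def2-SVP in the gas phase. Beside it stands a barrier of 12.3 kcal/mol in electronic energy above the complex of the two partners at ωB97M-V/def2-TZVP//B3LYP-D3(BJ)/def2-SVP in the gas phase. The path runs in one stage.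

Now look again at C4-O6 and N1-C8. 99% into the stretch of the path in which the bonds change, the electronic energy at B3LYP-D3(BJ)/def2-SVP in the gas phase stands at 29.5 kcal/mol below the complex of the two partners; C4-O6 is 1.37 Å long (bond order 1.02), N1-C8 is 1.64 Å long (0.86). The point at 99% of that stretch is not the path's end: its energy stands 6.0 kcal/mol above the minimum at the product end of the path. The calculation gives a -35.5 kcal/mol reaction energy in electronic energy between the minima at the two ends of the path at B3LYP-D3(BJ)/def2-SVP in the gas phase. B3LYP-D3(BJ)/def2-SVP puts this step's reaction energy too high: on the same geometries ωB97M-V/def2-TZVP gives -46.2 kcal/mol.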